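In `C/[C:7](=[CH:1]/[C:9](=[O:6])C(F)(F)F)[O:8][C:5](=O)c1ccco1`, the atoms that take part in the reaction lie along one chain: O8, C7, C1, C9 and O6. C7 carries a methyl group and the ester oxygen O8, and a double bond joins it to C1, which bears a single hydrogen. The other neighbour of C1 is C9, the carbonyl carbon of a trifluoroacetyl group: it carries the trifluoromethyl group and a double bond to the ketone oxygen O6. O8 links C7 to C5, the carbonyl carbon of a furoyl group. Besides O8, C5 carries its own carbonyl oxygen and a furan ring, attached through the ring carbon next to the ring oxygen. The reactant is thus the furoate ester of one enol form of a diketone with a methyl group at one end and a trifluoromethyl group at the other.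

The whole change is written as `C/[C:7](=[CH:1]/[C:9](C(F)(F)F)=[O:6])[O:8][C:5](=O)c1ccco1>>C[C:7](/[CH:1]=[C:9](/C(F)(F)F)[O:6][C:5](=O)c1ccco1)=[O:8]`. The furoyl group passes from one end of the chain to the other: the new bond O6-C5 forms, and O8-C5 breaks. The furan ring and the carbonyl oxygen stay on C5 and travel with it. Along the chain, in the same step, C9-C1 rises to a double bond, C7-O8 rises to a double bond, O6-C9 drops to a single bond and C1-C7 drops to a single bond.

The product, `C[C:7](=[O:8])/[CH:1]=[C:9](\[O:6][C:5](=O)c1ccco1)C(F)(F)F`, is the furoate ester of the other enol form of the same diketone. O6 is now the ester oxygen, and it links C5 to C9, which keeps the trifluoromethyl group. C7 keeps the methyl group and is now the carbonyl carbon of an acetyl group, with O8 as its ketone oxygen. C1 keeps its hydrogen and stands between the acetyl group and C9.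

35 reactions that we have computed ourselves make up a card of this reaction's class: each, as drawn, a 1,5-shift of an acyl group between the two oxygens of an enol ester of a 1,3-dicarbonyl compound, each with a path that joins its two ends; all of them start from an enol formate, acetate or other ester formed at the acetyl group of a 1,3-diketone, or an enol acetate formed at the formyl group of a 3-oxoaldehyde, and have 14 to 23 non-hydrogen atoms in all; the same holds of this reaction, which is not one of them. Energies are electronic energies at ωB97M-V/def2-TZVP//B3LYP-D3(BJ)/def2-SVP in the gas phase; a barrier counts from the minimum at the reactant end of the path. The card's median barrier, 14.5 kcal/mol, serves as the estimate for this reaction; eight of ten of the card's barriers lie between 12.4 kcal/mol and 16.6 kcal/mol. With each member left out in turn, the median of the others misses its barrier by 1.1 kcal/mol on the mean and comes within two kcal/mol for 77% of them. Computed for this reaction itself, the barrier is 18.3 kcal/mol. Against the card's middle eight tenths this barrier lies over the span's upper end. At 3.8 kcal/mol too low, the estimate's miss is larger than the card's mean error of 1.1 kcal/mol. At the saddle point, for O6-C5 the card's middle eight tenths run from 1.67 Å to 1.78 Å; the median of all, 1.75 Å, is the estimate; the calculated length, 1.77 Å, lies 0.02 Å from it; for O8-C5 the card's middle eight tenths run from 1.68 Å to 1.80 Å; the median of all, 1.76 Å, is the estimate; the calculated length, 1.77 Å, lies 0.01 Å from it. Judged by how far the bond changes have come, the transition state is central.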